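`CC[C:8]1=[CH:9][CH:2]=[CH:1]C1.O=C/[CH:6]=[CH:5]/Cl`

The bonds of this cycloaddition change within a ring of six reacting atoms: C8, C9, C2 and C1 of the diene `CC[C:8]1=[CH:9][CH:2]=[CH:1]C1`, and C6 and C5 of its partner `O=C/[CH:6]=[CH:5]/Cl`. C8 carries the ethyl group, C5 the chlorine, and C6 the aldehyde group. Two new bonds close the ring: C8-C5 forms, and C1-C6 forms. Within the diene, C8-C9 drops to a single bond, C2-C1 drops to a single bond, and C9-C2 rises to a double bond. In the other partner, C5-C6 drops to a single bond. The product is the bicyclic aldehyde `CC[C@]12C=C[C@H](C1)[C@@H](C=O)[C@@H]2Cl`, and the saddle point located for this step is endo, with the diene s-cis.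

The structures fix which bonds change; they leave the height of the saddle point open. How high is the barrier? And does one saddle point have one barrier, or as many as there are ways of evaluating its energy? A convention is needed at this point: energies are given in electronic energy at ωB97M-V/def2-TZVP//B3LYP-D3(BJ)/def2-SVP in the gas phase, unless something else is named, and a barrier is counted from the separated molecules. Under that convention the computed step has a barrier in electronic energy above the separated molecules at ωB97M-V/def2-TZVP//B3LYP-D3(BJ)/def2-SVP in the gas phase that comes to 13.8 kcal/mol.

What do other levels give for the same geometries? Set side by side, the barrier in electronic energy above the separated molecules in the gas phase, always with the saddle point and the minima on both sides as optimised at B3LYP-D3(BJ)/def2-SVP, comes to 7.2 kcal/mol at B3LYP-D3(BJ)/def2-SVP, 19.8 kcal/mol at B3LYP/6-31G(d), 10.7 kcal/mol at M06-2X/6-311+G(d,p), 9.6 kcal/mol at M06-2X/6-31G(d) and 13.8 kcal/mol at ωB97M-V/def2-TZVP. Each value can also be stated as a shift against the level at which the geometries were optimised. For one of the alternative treatments, in electronic energy in the gas phase, the change from B3LYP-D3(BJ)/def2-SVP to B3LYP/6-31G(d)//B3LYP-D3(BJ)/def2-SVP raises the barrier, counted from the separated molecules, by 12.6 kcal/mol. For another, in electronic energy in the gas phase, the change from B3LYP-D3(BJ)/def2-SVP to M06-2X/6-311+G(d,p)//B3LYP-D3(BJ)/def2-SVP raises the barrier, counted from the separated molecules, by 3.5 kcal/mol. For the remaining one, in electronic energy in the gas phase, the change from B3LYP-D3(BJ)/def2-SVP to M06-2X/6-31G(d)//B3LYP-D3(BJ)/def2-SVP raises the barrier, counted from the separated molecules, by 2.5 kcal/mol.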